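Bonds to make and break, labels as in the drawing: `[N-:4]=[N+:8]=[O:3].C[C:6](C)=[CH:5]C1OCCO1>>C[C:6]1(C)[N:4]=[N:8][O:3][C@@H:5]1C1OCCO1`. The step drawn here, read from left to right, is a 1,3-dipolar cycloaddition of nitrous oxide to an alkene.

Two bonds are new on the product side: O3-C5, from the oxygen end of nitrous oxide to the alkene carbon C5, and N4-C6, from the nitrogen end to the alkene carbon C6. O3-N8 drops to a single bond. C5-C6 drops to a single bond as well. No bond breaks outright as drawn, and that's worth keeping straight when counting.

Left side, two molecules. One is nitrous oxide, `[N-:4]=[N+:8]=[O:3]`: a chain of three atoms with two double bonds, a formal negative charge on the terminal N4 and a formal positive charge on the central N8. The other is the alkene `C[C:6](C)=[CH:5]C1OCCO1`. Its C6 end carries two methyl groups. Its C5 end carries one hydrogen and a dioxolane ring, a saturated five-membered ring with two oxygens, attached through the carbon between those oxygens.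

Right side, one molecule: `C[C:6]1(C)[N:4]=[N:8][O:3][C@@H:5]1C1OCCO1`. The new five-membered ring is made of O3, N8, N4, C6 and C5, and the drawing has no formal charges left on it. Note that C5 is a stereocentre here, drawn with one configuration.

In this class two molecules become one; both reaction energies are taken between the separate, relaxed molecules of the two sides, the reactant side's energy being taken off the product side's; a single level serves throughout, B3LYP-D3(BJ)/def2-SVP in the gas phase, for geometries and harmonic frequencies too. The electronic reaction energy of this step, -11.6 kcal/mol, becomes -8.2 kcal/mol with zero-point energy: the correction amounts to +3.4 kcal/mol. The correction is a change in zero-point energy, the energy that every vibration keeps even at absolute zero: two molecules end as one, so free motion has turned into further vibrations, and the product side holds more zero-point energy. Over all 22,029 computed steps in which two molecules become one, whatever their class, none larger than 28 non-hydrogen atoms, the correction has a median of +4.5 kcal/mol, and four in five lie between +3.4 kcal/mol and +5.6 kcal/mol; for a similar step of a class not counted here: add 4.5 kcal/mol to its electronic reaction energy; margin 1.1 kcal/mol. That count is mostly of cycloadditions, though, and a whole class of any kind can lie outside its margin. The 152 steps counted for this class have their median correction at +3.0 kcal/mol, and four in five of the corrections lie between +2.5 kcal/mol and +3.4 kcal/mol; this step lies at the upper end of that range. The reaction energy with zero-point energy of a further step of this class is estimated by its electronic reaction energy plus 3.0 kcal/mol, the margin being 0.5 kcal/mol, that range's farthest reach from its median; what the margin covers is the correction's spread, not the error of a reaction energy. Here the rule by the count of molecules yields -7.1 kcal/mol and the calculation -8.2 kcal/mol: a gap of 1.1 kcal/mol, inside that rule's margin of 1.1 kcal/mol. By the class's median, -11.6 kcal/mol plus 3.0 kcal/mol, the estimate for this step is -8.6 kcal/mol: a gap of 0.4 kcal/mol to the computed -8.2 kcal/mol, inside the class's margin of 0.5 kcal/mol; the nearer estimate is the class's.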